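Start at the reactant end of the path, with every bond still as drawn on the left of this scheme: `CO[C:2](=[CH2:3])[N-:8][N+:9]#[C:1]c1ccco1>>CO[C:2]1=[N:8][N:9]=[C:1](c2ccco2)[CH2:3]1`. Take the left side atom by atom, and use a pencil if you like. C2 carries a methoxy group and has a double bond to the methylene carbon C3. C2 is also bonded to N8, which bears the negative charge. N8 is bonded to N9, which bears the positive charge, and N9 has a triple bond to C1. C1 carries the furan ring. That gives you an open chain with C3 at one end and C1 at the other.

Now read the right side. The product is drawn with a five-membered ring. Its atoms are C1, N9, N8, C2 and C3. The one new bond is C1-C3: it forms and closes the ring. C2-C3 drops to a single bond. N8-C2 rises to a double bond. C1-N9 goes from a triple bond to a double bond as drawn, and the charges on N8 and N9 are gone. C1 now carries the furan ring, a double bond to N9 and the new bond to C3. C2 carries the methoxy group, a double bond to N8 and a single bond to C3. C3 is a methylene carbon between them.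

As drawn, from left to right, this step is a 1,5-electrocyclisation of an N-vinyl nitrile imine.

Before we go along the path, you need two conventions. For the energies, unless the sentence names something else, read every energy as electronic energy at B3LYP-D3(BJ)/def2-SVP in the gas phase and every barrier as measured from the minimum at the reactant end of the path. For the bonds, by bond order is meant the Wiberg bond order in the IAO basis.

How high is the barrier to closing C1-C3? The calculation puts the step at a barrier of 12.0 kcal/mol in electronic energy above the minimum at the reactant end of the path at B3LYP-D3(BJ)/def2-SVP in the gas phase. Right beside it stands a barrier of 9.4 kcal/mol in electronic energy above the minimum at the reactant end of the path at ωB97M-V/def2-TZVP//B3LYP-D3(BJ)/def2-SVP in the gas phase. The path has a single stage.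

Where does the transition state lie? The transition state lies at 27% of the stretch of the path in which the bonds change. And how far has C1-C3 come there? At the transition state the forming bond stands at 22% of its change in bond order; under 40% counts as early and over 60% as late, so it is early; the per cent of the stretch measures something else, the place on the way.

At what place on the stretch is C1-C3 through the middle of its change? C1-C3 reaches half of its change at 50% of the stretch of the path in which the bonds change. Now take C1-C3 and read off its length and bond order: at 49% of the stretch of the path in which the bonds change, the electronic energy at B3LYP-D3(BJ)/def2-SVP in the gas phase is 8.1 kcal/mol above the minimum at the reactant end of the path, with C1-C3 at 2.22 Å (bond order 0.53). Stay with C1-C3: at 96% of that stretch the energy is -24.7 kcal/mol, with C1-C3 at 1.67 Å (bond order 0.94). At 96% of that stretch the path is not yet at its end: the energy there lies 22.0 kcal/mol above the minimum at the product end of the path. For the whole step, the calculation finds a reaction energy that comes to -46.7 kcal/mol in electronic energy between the minima at the two ends of the path at B3LYP-D3(BJ)/def2-SVP in the gas phase. B3LYP-D3(BJ)/def2-SVP puts this step's reaction energy too high: on the same geometries ωB97M-V/def2-TZVP gives -57.7 kcal/mol.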